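`C=C/[CH:1]=[N+:3](/C)[O-:8].CCO[C:7](C)=[CH2:9]`

The bonds to make are C1-C9 and O8-C7, in this reaction as drawn: `C=C/[CH:1]=[N+:3](/C)[O-:8].CCO[C:7](C)=[CH2:9]>>C=C[C@H:1]1[N:3](C)[O:8][C@@:7](C)(OCC)[CH2:9]1`. As drawn, from left to right, this step is a 1,3-dipolar cycloaddition of a nitrone to an alkene. On the way to the product, C1-N3 drops to a single bond, and C9-C7 drops to a single bond. I start with what each partner brings. In `C=C/[CH:1]=[N+:3](/C)[O-:8]`, N3 has a formal positive charge and a methyl group, O8 has a formal negative charge, and C1 holds the vinyl group. In `CCO[C:7](C)=[CH2:9]`, C7 holds a methyl group and an ethoxy group, and C9 is a methylene end. Joining C9 to C1 and O8 to C7 closes a five-membered ring of C1, N3, O8, C7 and C9, and the vinyl group stays on C1.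

The saddle point of this step has the reacting atoms in a ring of five atoms, and it is endo, with methyl as the reference group. It was optimised at B3LYP-D3(BJ)/def2-SVP, as were the minima on both sides. Every other level here is a single point on those geometries.

How high is this saddle point? How much energy comes out when the ring is made? And how far do those two numbers differ from level to level on the same structures?

What follows is electronic energy at B3LYP-D3(BJ)/def2-SVP in the gas phase, with each barrier counted from the separated molecules, wherever nothing else is named. For the climb to the saddle point, the calculation gives a barrier of 12.6 kcal/mol in electronic energy above the separated molecules at B3LYP-D3(BJ)/def2-SVP in the gas phase. Making the ring comes with a -26.2 kcal/mol reaction energy in electronic energy between the separate, relaxed molecules of the two sides at B3LYP-D3(BJ)/def2-SVP in the gas phase.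

Now only the basis set changes. A single point on the same structures gives a barrier of 12.3 kcal/mol in electronic energy above the separated molecules at B3LYP-D3(BJ)/6-31G(d)//B3LYP-D3(BJ)/def2-SVP in the gas phase. Beside it stands a -27.9 kcal/mol reaction energy in electronic energy between the separate, relaxed molecules of the two sides at B3LYP-D3(BJ)/6-31G(d)//B3LYP-D3(BJ)/def2-SVP in the gas phase. With B3LYP-D3(BJ)/def2-SVP as the reference, B3LYP-D3(BJ)/6-31G(d)//B3LYP-D3(BJ)/def2-SVP moves the barrier, counted from the separated molecules, by no more than 0.3 kcal/mol, in electronic energy in the gas phase: the two values count as about the same.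

Another basis set comes next. Here the computed climb is a barrier of 18.5 kcal/mol in electronic energy above the separated molecules at B3LYP-D3(BJ)/def2-TZVP//B3LYP-D3(BJ)/def2-SVP in the gas phase. For the whole step there is a -19.2 kcal/mol reaction energy in electronic energy between the separate, relaxed molecules of the two sides at B3LYP-D3(BJ)/def2-TZVP//B3LYP-D3(BJ)/def2-SVP in the gas phase. With B3LYP-D3(BJ)/def2-SVP as the reference, B3LYP-D3(BJ)/def2-TZVP//B3LYP-D3(BJ)/def2-SVP gives a barrier, counted from the separated molecules, that is 5.9 kcal/mol higher, in electronic energy in the gas phase.

The last level differs in both functional and basis set. Its single point yields a barrier of 17.7 kcal/mol in electronic energy above the separated molecules at ωB97X-D/6-311+G(d,p)//B3LYP-D3(BJ)/def2-SVP in the gas phase. The finished ring then stands at a -29.9 kcal/mol reaction energy in electronic energy between the separate, relaxed molecules of the two sides at ωB97X-D/6-311+G(d,p)//B3LYP-D3(BJ)/def2-SVP in the gas phase. With B3LYP-D3(BJ)/def2-SVP as the reference, ωB97X-D/6-311+G(d,p)//B3LYP-D3(BJ)/def2-SVP gives a barrier, counted from the separated molecules, that is 5.1 kcal/mol higher, in electronic energy in the gas phase.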